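For the step `C[N+:3](C)([CH2:7][CH:6]=[CH2:1])[CH-:5][c:2]1ncco1>>C[N:3](C)[C@H:5]([CH2:1][CH:6]=[CH2:7])[c:2]1ncco1`, which of the bonds C1-C5 and C7-N3 has to be made, which has to be broken, and what stands at the reacting atoms on each side?

As drawn, from left to right, this step is a [2,3]-sigmatropic rearrangement of an allylic sulfonium or ammonium ylide.

C1-C5 is the new bond on the product side, and C7-N3 is the bond that is gone. The reactant is an ammonium ylide with formal charges on neighbouring atoms: N3 is positive and C5, bonded directly to it, is negative. N3 carries two methyl groups, C5 and an allyl chain attached through its methylene carbon C7. That chain runs from C7 to C6, a carbon with one hydrogen, and on to the terminal methylene carbon C1, with a double bond between C6 and C1. C5 carries one hydrogen and the ring carbon C2, which belongs to a five-membered oxazole ring and stands between the ring nitrogen and the ring oxygen. The product is a neutral tertiary amine whose nitrogen N3 bears two methyl groups and C5. C5 has four different partners there, N3, C2, C1 and one hydrogen, and is drawn with a defined configuration. C1-C6 drops to a single bond, and C6-C7 rises to a double bond, with C7 as the terminal methylene end.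

Electronic energies in the gas phase are used throughout; the geometries come from B3LYP-D3(BJ)/def2-SVP and stay the same at both levels; by reaction energy is meant the difference between the reactant and the product, each at its lowest located minimum.

At B3LYP-D3(BJ)/def2-SVP this step's reaction energy is -43.0 kcal/mol; at B3LYP-D3(BJ)/def2-TZVP it is -41.4 kcal/mol; that is a shift of +1.6 kcal/mol.

For this class (67 counted steps), the same change of level shifts the reaction energy by +5.5 kcal/mol in the median, by +1.5 kcal/mol to +6.6 kcal/mol in eight of ten; this step, one of those counted, lies inside that span.

For a further step of this class, its reaction energy at B3LYP-D3(BJ)/def2-SVP plus 5.5 kcal/mol stands for the one at B3LYP-D3(BJ)/def2-TZVP, with a margin of 4.0 kcal/mol, as far as that span reaches from the median; such a margin covers the move from one level to the other and says nothing of the error left at the second; 4.0 kcal/mol of margin on a median of 5.5 kcal/mol is more than half: what carries to a further step is the direction of the shift more than its size.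

For this step the rule yields -43.0 kcal/mol plus 5.5 kcal/mol, that is -37.5 kcal/mol; the value computed at B3LYP-D3(BJ)/def2-TZVP is -41.4 kcal/mol, a gap of 3.9 kcal/mol, inside the margin; without the median shift the two values lie 1.6 kcal/mol apart: on this step the rule widens the gap.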